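`CC[C:2]#[N+:4][O-:7].CCO[C:5]#[CH:6]`

Two bonds have to be made, C2-C5 and O7-C6, and none has to be broken outright: `CC[C:2]#[N+:4][O-:7].CCO[C:5]#[CH:6]>>CCO[c:5]1[c:2](CC)[n:4][o:7][cH:6]1`. The step drawn here, read from left to right, is a 1,3-dipolar cycloaddition of a nitrile oxide to an alkyne. Let us walk through the partners one at a time, slowly, and mark up the board as we go. On the left stands `CC[C:2]#[N+:4][O-:7]`. Here C2 carries the ethyl group and is drawn with a triple bond to N4; N4 bears the formal positive charge, and O7, attached to N4, bears the formal negative charge. The chain C2, N4, O7 therefore offers us two ends, C2 and O7. Beside it stands the alkyne `[CH:6]#[C:5]OCC`. Here C5 carries the ethoxy group through its oxygen, C6 carries one hydrogen, and C5-C6 is drawn as a triple bond. The alkyne offers us two ends as well, C5 and C6. The drawing pairs them up: C2 with C5, and O7 with C6.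

On the right we have `CCO[c:5]1[cH:6][o:7][n:4][c:2]1CC`, a ring of five atoms that runs C2, N4, O7, C6, C5 and back to C2. The ethyl group on C2 and the ethoxy group on C5 now sit on neighbouring ring carbons, and C6 keeps its hydrogen next to O7. The formal charges on N4 and O7 are gone from the drawing, and C2-N4 and C5-C6, both triple on the left, are ring bonds on the right.

We turn now to the calculation. What follows is electronic energy at B3LYP-D3(BJ)/def2-SVP in the gas phase, with each barrier counted from the complex of the two partners, wherever nothing else is named. By bond order is meant the Wiberg bond order in the IAO basis.

How high is the pass that leads to this ring? The calculation finds a barrier that comes to 16.2 kcal/mol in electronic energy above the complex of the two partners at B3LYP-D3(BJ)/def2-SVP in the gas phase. Right beside it we set a barrier that comes to 19.4 kcal/mol in electronic energy above the complex of the two partners at ωB97M-V/def2-TZVP//B3LYP-D3(BJ)/def2-SVP in the gas phase.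

Where on the path does the transition state lie? 23% of the stretch of the path in which the bonds change lies before the transition state. Early or late is judged here by the bond orders: on average the two forming bonds have come 20% of their way at the transition state (early under 40%, late over 60%), which makes it early; the place on the way, in per cent of the stretch, is a second measure. The path has a single stage.

We keep our eyes on C2-C5 and O7-C6: once 49% of the stretch of the path in which the bonds change lies behind, the electronic energy at B3LYP-D3(BJ)/def2-SVP in the gas phase has come to 1.6 kcal/mol above the complex of the two partners; C2-C5 measures 1.82 Å (bond order 0.71), O7-C6 measures 2.17 Å (0.53). Then we stay with the same pairs of atoms, C2 with C5 and O7 with C6: once 99% of that stretch lies behind, the energy has come to -66.3 kcal/mol; C2-C5 measures 1.46 Å (bond order 1.13), O7-C6 measures 1.47 Å (1.04). The point at 99% of that stretch is not the path's end: its energy stands 11.6 kcal/mol above the minimum at the product end of the path. The step has a -77.9 kcal/mol reaction energy in electronic energy between the minima at the two ends of the path at B3LYP-D3(BJ)/def2-SVP in the gas phase.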